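`[CH2:9]=[S+:7][O-:6].C[C:2](C)=[CH:1]C(F)F`

Let us start with what sits around the reacting atoms. On the alkene, C2 carries two methyl groups, and C1 carries a hydrogen and the difluoromethyl group. On the sulfine, the methylene end C9 is joined to S7, and S7 carries O6. We write the step on the board as `[CH2:9]=[S+:7][O-:6].C[C:2](C)=[CH:1]C(F)F>>C[C:2]1(C)[CH2:9][S:7][O:6][C@@H:1]1C(F)F`. The step drawn here, read from left to right, is a 1,3-dipolar cycloaddition of a sulfine (a thiocarbonyl oxide) to an alkene.

Two bonds form, C9-C2 and O6-C1, and a ring of five atoms closes. C2-C1 drops to a single bond, and so does C9-S7.

How hard should this be? The forecaster reasoned that the two methyl groups would push electron density toward C1, while the difluoromethyl group would pull it back. It thought the double bond would then be neither strongly nucleophilic nor strongly electrophilic. The forecaster argued that C9 would have to bond to the fully substituted C2, right beside both methyl groups. It expected a barrier above that of a simple dipole adding to a plain alkene.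

And the overall energy? The forecaster reasoned that two sigma bonds would replace two pi bonds, and it thought the carbon-sulfur pi bond would be a weak one. The step should then run downhill. It expected the weak sulfur-oxygen bond of the ring and the quaternary carbon to take some of that back.

Now we turn to the height of the barrier. Energies are given in electronic energy at ωB97M-V/def2-TZVP//B3LYP-D3(BJ)/def2-SVP in the gas phase, unless something else is named, and a barrier is counted from the separated molecules. The calculation gives a 21.6 kcal/mol barrier in electronic energy above the separated molecules at ωB97M-V/def2-TZVP//B3LYP-D3(BJ)/def2-SVP in the gas phase. The blind forecast of 22.0 kcal/mol for the barrier in electronic energy above the separated molecules at ωB97M-V/def2-TZVP//B3LYP-D3(BJ)/def2-SVP in the gas phase lies 0.4 kcal/mol over the calculated value and counts as a hit.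

But where do we start the count? The two partners can also meet in a complex, and that minimum is a starting point of its own. From there we get a 27.1 kcal/mol barrier in electronic energy above the complex of the two partners at ωB97M-V/def2-TZVP//B3LYP-D3(BJ)/def2-SVP in the gas phase.

Let us now go to the level on which the geometries were optimised. Counted from the complex of the two partners the barrier in electronic energy at B3LYP-D3(BJ)/def2-SVP in the gas phase is 9.4 kcal/mol higher than counted from the separated molecules. The depth of the complex is no sharp number here: in a double-zeta basis close partners borrow each other's basis functions, and that lowers both the complex and the transition state by a few kcal/mol against the separated molecules.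

Next we keep the geometries as they are and change only the method. Here the barrier in electronic energy above the separated molecules in the gas phase, always with the saddle point and the minima on both sides as optimised at B3LYP-D3(BJ)/def2-SVP, comes to 9.2 kcal/mol at B3LYP-D3(BJ)/def2-SVP, 18.9 kcal/mol at B3LYP/6-31G(d), 14.0 kcal/mol at M06-2X/6-311+G(d,p), 14.6 kcal/mol at ωB97X-D/def2-SVP and 21.6 kcal/mol at ωB97M-V/def2-TZVP. We can take these one at a time. First, in electronic energy in the gas phase, the change from B3LYP-D3(BJ)/def2-SVP to B3LYP/6-31G(d)//B3LYP-D3(BJ)/def2-SVP raises the barrier, counted from the separated molecules, by 9.7 kcal/mol. Then in electronic energy in the gas phase, the change from B3LYP-D3(BJ)/def2-SVP to M06-2X/6-311+G(d,p)//B3LYP-D3(BJ)/def2-SVP raises the barrier, counted from the separated molecules, by 4.8 kcal/mol. And for the last comparison, in electronic energy in the gas phase, the change from B3LYP-D3(BJ)/def2-SVP to ωB97X-D/def2-SVP//B3LYP-D3(BJ)/def2-SVP raises the barrier, counted from the separated molecules, by 5.4 kcal/mol.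

Where does the step lead? The path ends with a reaction energy of -30.0 kcal/mol in electronic energy between the minima at the two ends of the path at ωB97M-V/def2-TZVP//B3LYP-D3(BJ)/def2-SVP in the gas phase. The calculation also has a reaction energy of -36.3 kcal/mol in electronic energy between the minima at the two ends of the path at B3LYP-D3(BJ)/def2-SVP in the gas phase. The two sides show a reaction energy of -35.6 kcal/mol in electronic energy between the separate, relaxed molecules of the two sides at ωB97M-V/def2-TZVP//B3LYP-D3(BJ)/def2-SVP in the gas phase. The blind forecast of -31.0 kcal/mol for the reaction energy in electronic energy between the separate, relaxed molecules of the two sides at ωB97M-V/def2-TZVP//B3LYP-D3(BJ)/def2-SVP in the gas phase lies 4.6 kcal/mol over the calculated value.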